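Start at the reactant end of the path, before any bond has started to change, with the whole step written out: `COCc1ccc(-[c:2]2[n:3][s:4][c:8](=O)[o:1]2)o1>>COCc1ccc([C:2]#[N+:3][S-:4])o1.O=[C:8]=[O:1]`. Reactant: `COCc1ccc(-[c:2]2[n:3][s:4][c:8](=O)[o:1]2)o1`, one molecule made of two rings joined by a single bond. One ring is a furan; the other is a five-membered ring that holds C2, N3, S4, C8 and O1, going round. Products: the nitrile sulfide `COCc1ccc(C#[N+][S-])o1` and carbon dioxide `O=C=O`. The step drawn here, read from left to right, is a loss of carbon dioxide from a 1,3,4-oxathiazol-2-one to a nitrile sulfide.

Now a walk round the labelled atoms, for my own later use. C2 is bonded to N3 and O1, and its third neighbour is a furan carbon, the one next to the furan oxygen. N3 sits between C2 and S4 and carries no group. S4 sits between N3 and C8 and carries no group either. C8 sits between S4 and O1 and bears a carbonyl oxygen outside the ring. O1 closes the ring back to C2. The methoxymethyl group sits on the other furan carbon next to the furan oxygen, with the furan between it and C2. So, at the reacting atoms, the furan on C2 and the carbonyl oxygen on C8 are the two things to keep in mind.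

Two bonds break: C2-O1 and S4-C8. With both cut, the ring comes apart into two molecules. C8 goes off with O1 and the carbonyl oxygen, while C2, N3 and S4 stay on the furan as an open chain. Every connection in the products is already there in the reactant, and no bond forms between atoms that started apart. C8-O1 rises to a double bond, which leaves C8 in carbon dioxide flanked by O1 and the former carbonyl oxygen. C2-N3 is drawn as a triple bond in the nitrile sulfide. The reactant is drawn with no formal charges, and the nitrile sulfide has a formal plus on N3 and a formal minus on S4, which ends up with N3 as its one neighbour. The furan and the methoxymethyl group are drawn alike on both sides of the arrow.

At B3LYP-D3(BJ)/def2-SVP in the gas phase: electronic energies, counted from the minimum at the reactant end of the path; a bond's progress is the share made of its change in Wiberg bond order between the path's two ends. The step has a barrier of 34.9 kcal/mol and a reaction energy of +7.7 kcal/mol. The saddle point has C2-O1 at 2.03 Å (bond order 0.28) and S4-C8 at 2.18 Å (bond order 0.53). 61%: so far, on the mean, the two breaking bonds have come at the saddle point; over 237 steps of the class, computed alike, the median is 62%, and the middle eight tenths run from 61% to 63%: this step lies at the lower edge of that span, within a point of its end. Of these steps the half with a reaction energy of +8.3 kcal/mol or under has its saddle points at a median of 62%, the other half at 62%: within a point of each other: in this class the two halves do not part; this step is of the less uphill half. Three classes computed alike, in the order of their median reaction energies, each with that median and with the median of how far the bonds have come at its saddle points: a 1,5-electrocyclisation of an N-vinyl nitrile imine, 108 steps: -39.9 kcal/mol, 26%; a [4+2] cycloaddition of an alpha-oxoketene with a carbonyl compound to a 1,3-dioxin-4-one, 179 steps: -23.6 kcal/mol, 23%; this step's class, 237 steps: +8.3 kcal/mol, 62%. In 100 of every 100 steps of this step's class the bond that stands in C2-O1's place is further along at the saddle point than the one in S4-C8's, in 0 the other way round; in 0 the two are level or no call can be made; in this step C2-O1 is the further along. A next step of this step's class has one point to allow for around the class's median: eight of ten or more of its steps keep within that. With the geometries unchanged, a better level, ωB97M-V/def2-TZVP, gives this step a barrier of 42.6 kcal/mol and a reaction energy of +17.6 kcal/mol. At ωB97M-V/def2-TZVP the median reaction energy for this step's class would be about +17 kcal/mol in place of +8.3 kcal/mol. At ωB97M-V/def2-TZVP the median reaction energy for the 1,5-electrocyclisation of an N-vinyl nitrile imine would be about -51 kcal/mol in place of -39.9 kcal/mol.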